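I start with what is drawn. `c1coc(/[CH:2]=[CH:6]/[CH:5]=[CH2:3])c1.O=C[C:4](Br)=[CH2:1]>>O=C[C@:4]1(Br)[CH2:3][CH:5]=[CH:6][C@@H:2](c2ccco2)[CH2:1]1` C2 bears a furyl ring, and C3 at the other end of the chain is a bare methylene. C4 bears bromine and the aldehyde group, and its neighbour C1 is a bare methylene end. The step drawn here, read from left to right, is a Diels-Alder reaction. Two new bonds form, C3-C4 and C2-C1. C5-C6 rises to a double bond. C3-C5, C6-C2 and C4-C1 each drop to a single bond. At the transition state the reacting atoms form a ring of six atoms, and the shape is exo, with the aldehyde carbonyl s-cis to the C4-C1 double bond.

Now the height of the pass. The forecaster reasoned that the furyl ring would raise the filled orbital of the diene. It reasoned that the aldehyde and bromine would make the other partner strongly electron-poor. The forecaster expected this pairing to lower the barrier against bare butadiene and ethylene. It judged that the exo approach would add a small penalty. For the energy of the whole step, the forecaster reasoned that turning two pi bonds into two sigma bonds would release much energy. It expected lost conjugation and the new quaternary carbon at C4 to temper that slightly.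

I want a number now. Unless something else is named, an energy here is an electronic energy at ωB97M-V/def2-TZVP on geometries from B3LYP-D3(BJ)/def2-SVP in the gas phase, and a barrier is counted from the separated molecules. For this saddle point I get a barrier of 18.2 kcal/mol in electronic energy above the separated molecules at ωB97M-V/def2-TZVP//B3LYP-D3(BJ)/def2-SVP in the gas phase. The blind forecast of 14.0 kcal/mol for the barrier in electronic energy above the separated molecules at ωB97M-V/def2-TZVP//B3LYP-D3(BJ)/def2-SVP in the gas phase was 4.2 kcal/mol too low.

Where does the count start? The two partners can stand apart, or they can first meet. From the second start, the path shows a barrier of 20.9 kcal/mol in electronic energy above the complex of the two partners at ωB97M-V/def2-TZVP//B3LYP-D3(BJ)/def2-SVP in the gas phase. I go to the level of the geometries for the distance between the two zeros. Counted from the complex of the two partners the barrier in electronic energy at B3LYP-D3(BJ)/def2-SVP in the gas phase is 4.7 kcal/mol higher than counted from the separated molecules. Keep basis-set superposition in mind: with a double-zeta basis, partners that sit close use each other's basis functions, so the complex and the saddle point both come out a few kcal/mol too low relative to the separated molecules.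

I commit to the geometries next and change only the method. The barrier in electronic energy above the separated molecules in the gas phase, always with the saddle point and the minima on both sides as optimised at B3LYP-D3(BJ)/def2-SVP, comes to 12.8 kcal/mol at B3LYP-D3(BJ)/def2-SVP, 14.6 kcal/mol at M06-2X/6-31G(d), 16.2 kcal/mol at ωB97X-D/def2-SVP and 18.2 kcal/mol at ωB97M-V/def2-TZVP. I take the shifts one at a time. Set against B3LYP-D3(BJ)/def2-SVP, M06-2X/6-31G(d)//B3LYP-D3(BJ)/def2-SVP raises the barrier, counted from the separated molecules, by 1.8 kcal/mol, both in electronic energy in the gas phase. The next method is the range-separated one on the same basis. Set against B3LYP-D3(BJ)/def2-SVP, ωB97X-D/def2-SVP//B3LYP-D3(BJ)/def2-SVP raises the barrier, counted from the separated molecules, by 3.5 kcal/mol, both in electronic energy in the gas phase.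

The medium comes last. I begin with one continuum. Going from the gas phase to a conductor-like polarizable continuum model of acetonitrile at B3LYP-D3(BJ)/def2-SVP, in electronic energy, raises the barrier, counted from the separated molecules, by 1.9 kcal/mol. I swap the model and keep the solvent. Going from the gas phase to the SMD (solvation model based on density) continuum model of acetonitrile at B3LYP-D3(BJ)/def2-SVP, in electronic energy, raises the barrier, counted from the separated molecules, by 1.5 kcal/mol. Then I change the solvent. Going from the gas phase to a conductor-like polarizable continuum model of toluene at B3LYP-D3(BJ)/def2-SVP, in electronic energy, moves the barrier, counted from the separated molecules, by 0.9 kcal/mol, which counts as about the same. One model remains. Going from the gas phase to the SMD (solvation model based on density) continuum model of toluene at B3LYP-D3(BJ)/def2-SVP, in electronic energy, moves the barrier, counted from the separated molecules, by 0.9 kcal/mol, which counts as about the same.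

Where does the step lead? The calculation has a reaction energy of -44.4 kcal/mol in electronic energy between the separate, relaxed molecules of the two sides at ωB97M-V/def2-TZVP//B3LYP-D3(BJ)/def2-SVP in the gas phase. The blind forecast of -40.0 kcal/mol for the reaction energy in electronic energy between the separate, relaxed molecules of the two sides at ωB97M-V/def2-TZVP//B3LYP-D3(BJ)/def2-SVP in the gas phase was 4.4 kcal/mol too high. Then I take the path itself, which comes with a reaction energy of -34.9 kcal/mol in electronic energy between the minima at the two ends of the path at ωB97M-V/def2-TZVP//B3LYP-D3(BJ)/def2-SVP in the gas phase. I also note a reaction energy of -28.6 kcal/mol in electronic energy between the minima at the two ends of the path at B3LYP-D3(BJ)/def2-SVP in the gas phase.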